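Take nothing on trust, and start at the reactant end of the path, where every bond is as drawn on the left: `C/[N:2]=[CH:1]/[CH:7]=[CH:8]\[O:5][C:3](=O)c1ccc(Cl)cc1>>C[N:2](/[CH:1]=[CH:7]\[CH:8]=[O:5])[C:3](=O)c1ccc(Cl)cc1`. Accept only what can be read from that line. On the left, N2 carries a methyl group and a double bond to C1. C1 is joined to C7, C7 is doubly bonded to C8, and C8 carries O5. O5 in turn holds C3, the carbonyl carbon of an acyl group whose other neighbour is a benzene ring bearing chlorine para to C3. On the right, N2 carries the same methyl group, C1 and C3, while C8 carries a hydrogen and a doubly bonded O5. The five atoms N2, C1, C7, C8 and O5 form the chain between the old and the new partner of C3. The chlorinated ring and the carbonyl oxygen on C3 are drawn alike on both sides.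

As drawn, from left to right, this step is a 1,5-shift of an acyl group from oxygen to nitrogen.

Now the bonds, one by one. N2-C3 forms and O5-C3 breaks. N2-C1 drops to a single bond, C1-C7 rises to a double bond, C7-C8 drops to a single bond, and C8-O5 rises to a double bond. The drawing holds bonds alone; every energy has to come from the calculation.

Terms need pinning down. Unless something else is named, an energy here is an electronic energy at B3LYP-D3(BJ)/def2-SVP in the gas phase, and a barrier is counted from the minimum at the reactant end of the path. Bond orders are Wiberg bond orders in the IAO basis and charges are IAO charges.

How long are N2-C3 and O5-C3 on the way up, and what bond order does each carry? 26% into the stretch of the path in which the bonds change, the electronic energy at B3LYP-D3(BJ)/def2-SVP in the gas phase stands at 7.1 kcal/mol above the minimum at the reactant end of the path; N2-C3 is 2.01 Å long (bond order 0.29), O5-C3 is 1.47 Å long (0.81).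

Where does the transition state lie? The transition state lies at 35% of the stretch of the path in which the bonds change.

How far have the bond changes come at that saddle point? Judged by how far the bond changes have come at the transition state, 37% on average (under 40% early, over 60% late), the transition state is early; the per cent of the stretch says where it lies on the way, which is another measure.

And how high is it? The climb comes out as a barrier in electronic energy above the minimum at the reactant end of the path at B3LYP-D3(BJ)/def2-SVP in the gas phase that comes to 8.3 kcal/mol. Beside it stands a barrier in electronic energy above the minimum at the reactant end of the path at ωB97M-V/def2-TZVP//B3LYP-D3(BJ)/def2-SVP in the gas phase that comes to 9.8 kcal/mol. The path runs in one stage.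

What lengths and bond orders do N2-C3 and O5-C3 reach on the far side of the transition state? 100% into the stretch of the path in which the bonds change, the electronic energy at B3LYP-D3(BJ)/def2-SVP in the gas phase stands at 3.6 kcal/mol below the minimum at the reactant end of the path; N2-C3 is 1.45 Å long (bond order 0.94), O5-C3 is 2.50 Å long (0.04). The calculation finds a reaction energy of -5.4 kcal/mol in electronic energy between the minima at the two ends of the path at B3LYP-D3(BJ)/def2-SVP in the gas phase.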